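`C=[C:8]([C:1](N)=O)[C:7](N)=[CH2:9]`

Two bonds carry the step: C1-C9 forms and C1-C8 breaks. The carboxamide carbon C1 leaves the central carbon C8 and arrives at the methylene carbon C9.

What does that look like in the whole molecule? The reactant `C=[C:8]([C:1](N)=O)[C:7](N)=[CH2:9]` holds C8 between a terminal methylene group, the carboxamide carbon C1 and the amino-bearing carbon C7, and C7 is doubly bonded to C9. In the product `C=[C:8]=[C:7](N)[CH2:9][C:1](N)=O` the carboxamide group stands on C9.

What becomes of the bonds in between? C8-C7 rises to a double bond. C7-C9 drops to a single bond. C8 then bears two double bonds in a row, one to its old methylene neighbour and one to C7.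

Which atoms take part at the saddle point? C1, C8, C7 and C9 are the reacting atoms, and at the transition state they form a ring of four atoms.

Where do the geometries come from? The saddle point and the minima on both sides were optimised at B3LYP-D3(BJ)/def2-SVP in the gas phase, and every other level named below is a single point on those geometries. For what follows, energies are given in electronic energy at B3LYP-D3(BJ)/def2-SVP in the gas phase, unless something else is named, and a barrier is counted from the minimum at the reactant end of the path.

How high is the barrier of this shift, and how does the number differ from one level to another? The shifts are taken before the barriers themselves.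

What does the dispersion term contribute? Here at B3LYP-D3(BJ)/def2-SVP, in electronic energy, the D3(BJ) dispersion term moves the barrier, counted from the minimum at the reactant end of the path, by 0.6 kcal/mol, which counts as about the same.

What does the step to the next level do? On the same geometries, going from B3LYP-D3(BJ)/def2-SVP to M06-2X/def2-TZVP//B3LYP-D3(BJ)/def2-SVP, in electronic energy in the gas phase, moves the barrier, counted from the minimum at the reactant end of the path, by 0.6 kcal/mol, which counts as about the same.

And the remaining level? For this saddle point, going from B3LYP-D3(BJ)/def2-SVP to ωB97M-V/def2-TZVP//B3LYP-D3(BJ)/def2-SVP, in electronic energy in the gas phase, lowers the barrier, counted from the minimum at the reactant end of the path, by 1.3 kcal/mol.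

What are the barriers themselves, in that order of levels? For the migration of C1, on the geometries optimised at B3LYP-D3(BJ)/def2-SVP, the saddle point's and those of the minima on both sides, the barrier in electronic energy above the minimum at the reactant end of the path in the gas phase comes to 73.5 kcal/mol at B3LYP-D3(BJ)/def2-SVP, 72.9 kcal/mol at B3LYP/def2-SVP, 74.1 kcal/mol at M06-2X/def2-TZVP and 72.2 kcal/mol at ωB97M-V/def2-TZVP.

What separates the two ends of the path? At the geometry's own level the calculation finds an 18.2 kcal/mol reaction energy in electronic energy between the minima at the two ends of the path at B3LYP-D3(BJ)/def2-SVP in the gas phase. Leaving the dispersion term out yields a 17.1 kcal/mol reaction energy in electronic energy between the minima at the two ends of the path at B3LYP/def2-SVP//B3LYP-D3(BJ)/def2-SVP in the gas phase. The third level returns a 16.3 kcal/mol reaction energy in electronic energy between the minima at the two ends of the path at M06-2X/def2-TZVP//B3LYP-D3(BJ)/def2-SVP in the gas phase. The series closes with a 16.5 kcal/mol reaction energy in electronic energy between the minima at the two ends of the path at ωB97M-V/def2-TZVP//B3LYP-D3(BJ)/def2-SVP in the gas phase.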